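`C[C:9](/[CH:8]=[C:6](/C1CCC1)[CH:5]=[CH2:1])=[C:7]=O`

What has to be made and what has to be broken, and between which of the labelled atoms, C1 to C9? Here is the reaction as drawn: `C[C:9](/[CH:8]=[C:6](/C1CCC1)[CH:5]=[CH2:1])=[C:7]=O>>C[C:9]1=[CH:8][C:6](C2CCC2)=[CH:5][CH2:1][C:7]1=O`. As drawn, from left to right, this step is a six-electron ring closure of a dienylketene to a cyclohexa-2,4-dienone.

Start on the left. You have an open chain of six carbons, with an oxygen at one end. C1, a methylene end, is double-bonded to C5, and C5 is joined by a single bond to C6. C6 is double-bonded to C8, C8 is joined by a single bond to C9, and C9 is double-bonded to C7. C7 is the ketene carbon: it carries the oxygen by a double bond of its own and bears no hydrogen.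

What sits along that chain? C9 bears a methyl group and C6 bears a cyclobutyl group. C5 and C8 bear one hydrogen each, and C1 bears two. The C8-C6 double bond is drawn with C9 and C5 on the same side.

Now the bonds. Which pair of atoms is joined on the right and not on the left? There is exactly one such pair: C7-C1 forms, a new bond between the two ends of the chain. Does anything break outright? Nothing does: every atom keeps the neighbours it had. The remaining changes are changes of order along the chain. C7-C9 drops to a single bond. C9-C8 rises to a double bond. C8-C6 drops to a single bond. C6-C5 rises to a double bond. C5-C1 drops to a single bond. The carbon-oxygen double bond at C7 stands on both sides of the arrow.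

What is new on the right? A ring of six carbons, with C7 as its ketone carbon, bonded to both C1 and C9, and with C1 as a ring methylene.

B3LYP-D3(BJ)/def2-SVP for energies, geometries and harmonic frequencies alike, an ideal gas at 298.15 K and 1 atm; in this class one molecule passes through the saddle point, and barriers count from the reactant at its lowest located minimum. Added here are the changes in zero-point energy and thermal enthalpy and the entropy term, which is minus the temperature times the change in entropy. This reaction's barrier: 9.6 kcal/mol in electronic energy, 10.0 kcal/mol in free energy; the correction is +0.4 kcal/mol. The entropy term alone comes to +1.5 kcal/mol: a single molecule keeps its translation and nearly all its rotation on the way to the saddle point. Four in five of 66 counted reactions of the class show a correction from +0.7 kcal/mol to +2.1 kcal/mol, median +1.3 kcal/mol; here it lies under that range. Among these reactions a correction of +1.3 kcal/mol brought the electronic barrier to the one in free energy, within a margin of 0.8 kcal/mol, in at least four cases in five. 9.6 kcal/mol plus 1.3 kcal/mol makes 10.9 kcal/mol; computed: 10.0 kcal/mol; the gap, 0.9 kcal/mol, lies outside the margin.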